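The bonds to be made and broken stand in `[CH3:4][OH:8].CC(C)(Br)[CH:6]=[O:2]>>[CH2:4]=[O:8].CC(C)(Br)[CH2:6][OH:2]`: H4-C6 and H8-O2 form, while H4-C4 and O8-H8 break. As drawn, from left to right, this step is an uncatalysed transfer of two hydrogens from an alcohol to a carbonyl group. The alcohol is methanol, `[CH3:4][OH:8]`, whose C4 carries O8 and three hydrogens, one of them H4; O8 carries H8. The carbonyl partner, `CC(C)(Br)[CH:6]=[O:2]`, is an aldehyde: C6 carries one hydrogen, is double-bonded to O2, and is joined to a carbon that bears two methyl groups and a bromine atom. That neighbouring carbon carries no hydrogen. Neither reactant has a ring or a formal charge. The products are formaldehyde, `[CH2:4]=[O:8]`, and the alcohol `CC(C)(Br)[CH2:6][OH:2]`. C4-O8 rises to a double bond. C6-O2 drops to a single bond. Every barrier here is an electronic energy at B3LYP-D3(BJ)/def2-SVP; the geometries are those optimised in the gas phase, and a solvent model enters by single-point energies on them; each barrier stands above the separated molecules. This step's barrier is 20.3 kcal/mol in the gas phase and 23.0 kcal/mol in a conductor-like polarizable continuum model of acetonitrile, a shift of +2.7 kcal/mol with the change of medium. Looking at all 249 counted steps of this class, the median shift of the barrier is +2.4 kcal/mol; eight of ten lie between +1.7 kcal/mol and +3.0 kcal/mol; this step, itself counted, lies within that span. With a further step of the class in view, add 2.4 kcal/mol to the value in the gas phase, and the result estimates that step's barrier in the conductor-like model of acetonitrile; the margin that goes with the estimate is 0.7 kcal/mol, the farthest that the span runs from its median; such a margin leaves the continuum model's own error aside. Taking this step as the case, 20.3 kcal/mol plus 2.4 kcal/mol is 22.7 kcal/mol; in the conductor-like model of acetonitrile the calculation finds 23.0 kcal/mol, so that 0.3 kcal/mol lies between the two, inside the margin; the barrier in the gas phase, left as it is, lies 2.7 kcal/mol from the value computed in the conductor-like model of acetonitrile. On the same geometries the more reliable ωB97M-V/def2-TZVP gives this step a gas-phase barrier of 28.7 kcal/mol.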